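`C1CC1[C:3]#[N+:2][O-:6].CO/[CH:5]=[CH:1]/C#N`

Five atoms form the ring in which the bonds change at the transition state: C3, N2 and O6 of `[O-:6][N+:2]#[C:3]C1CC1`, with C5 and C1 of `CO/[CH:5]=[CH:1]/C#N`. Before trusting any account of this reaction, one has to ask what the drawn structures settle alone. C3 carries the cyclopropyl group, and O6 is the formally negative end of the chain. C5 carries the methoxy group, C1 the cyano group. The ring closes by joining the two ends of that chain to the two carbons of the double bond, and that can be done in two ways. The drawings settle that much and stop there.

One pairing is the cyano-bearing carbon at oxygen path, `C1CC1[C:3]#[N+:2][O-:6].CO/[CH:5]=[CH:1]/C#N>>CO[C@@H:5]1[C:3](C2CC2)=[N:2][O:6][C@H:1]1C#N`: C3-C5 forms, O6-C1 forms, and the product is `CO[C@@H]1C(C2CC2)=NO[C@H]1C#N`. The other is the cyano-bearing carbon at carbon path, `C1CC1[C:3]#[N+:2][O-:6].CO/[CH:5]=[CH:1]/C#N>>CO[C@H:5]1[O:6][N:2]=[C:3](C2CC2)[C@@H:1]1C#N`: C3-C1 forms, O6-C5 forms, and the product is `CO[C@H:5]1[O:6][N:2]=[C:3](C2CC2)[C@@H:1]1C#N`. On each path C1-C5 drops to a single bond and N2-C3 drops from a triple to a double bond. The cyano group stands on the ring carbon bonded to O6 in one product and on the ring carbon bonded to C3 in the other.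

So three things are open. How far has each new bond come at its transition state? How high is each barrier above the same pair of separated molecules? And what differs between the two transition states? Each of these needs a number.

Change in a bond needs a yardstick. Throughout, the bond orders are of Wiberg's kind, in the IAO basis and the charges are IAO charges, at B3LYP-D3(BJ)/def2-SVP. Start with the pairing of C3 and C5: C3-C5 has made 41% of its change in bond order at the transition state of the cyano-bearing carbon at oxygen path, and O6-C1 has made 24% of its change in bond order. For the rival pairing, C3-C1 has made 30% of its change in bond order at the transition state of the cyano-bearing carbon at carbon path, and O6-C5 has made 24% of its change in bond order.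

Those percentages give no height yet, and a height needs its convention stated. Here, energies are given in electronic energy at ωB97M-V/def2-TZVP//B3LYP-D3(BJ)/def2-SVP in the gas phase, unless something else is named, and a barrier is counted from the separated molecules. Now the two barriers. In the calculation, going from the cyano-bearing carbon at carbon path to the cyano-bearing carbon at oxygen path raises the barrier in electronic energy above the separated molecules at ωB97M-V/def2-TZVP//B3LYP-D3(BJ)/def2-SVP in the gas phase by 7.3 kcal/mol, from 11.0 kcal/mol to 18.3 kcal/mol. The computed verdict is this: the cyano-bearing carbon at carbon path is favoured over the cyano-bearing carbon at oxygen path, of the paths computed.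

A sceptic asks next whether the gap belongs to one method alone. What do the barriers look like with the functional used for the geometries? The barrier in electronic energy above the separated molecules at B3LYP-D3(BJ)/def2-SVP in the gas phase on the cyano-bearing carbon at carbon path, 7.5 kcal/mol, is lower than that on the cyano-bearing carbon at oxygen path, 13.3 kcal/mol. And do the products differ in energy as well? As computed, the reaction energy in electronic energy between the separate, relaxed molecules of the two sides at ωB97M-V/def2-TZVP//B3LYP-D3(BJ)/def2-SVP in the gas phase on the cyano-bearing carbon at oxygen path, -37.2 kcal/mol, is higher than that on the cyano-bearing carbon at carbon path, -47.0 kcal/mol.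

Where on the way to the products do the two saddle points stand? The transition state is early in both paths. Which new bond has come further on the cyano-bearing carbon at oxygen path? C3-C5 is further along than O6-C1 at the transition state of the cyano-bearing carbon at oxygen path.

The charges remain to be checked, atom by atom. Start with C3: the charge on C3 at the transition state of the cyano-bearing carbon at carbon path, 0.07 e, is more positive than that at the transition state of the cyano-bearing carbon at oxygen path, 0.03 e. What of the two carbons of `CO/[CH:5]=[CH:1]/C#N`? The calculation has a charge of -0.26 e on C1 at the transition state of the cyano-bearing carbon at carbon path and a charge of 0.14 e on C5. On the rival path it shows a charge of -0.22 e on C1 at the transition state of the cyano-bearing carbon at oxygen path and a charge of 0.08 e on C5. At O6, the charge on O6 at the transition state of the cyano-bearing carbon at carbon path, -0.37 e, is more negative than that at the transition state of the cyano-bearing carbon at oxygen path, -0.30 e. Does the charge on O6 go along with the barrier here? In this pair the lower barrier in electronic energy above the separated molecules at ωB97M-V/def2-TZVP//B3LYP-D3(BJ)/def2-SVP in the gas phase goes with the more negative charge on O6 at the transition state.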